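`C/[CH:6]=[C:8](\C)[C:3](N)=[O:9]`

Four atoms, C6, C8, C3 and O9, make up the ring at the saddle point in which the bonds change, and the reaction as drawn is `C/[CH:6]=[C:8](\C)[C:3](N)=[O:9]>>C[C@H:6]1[O:9][C:3](N)=[C:8]1C`.

The class of this step gathers steps that start from one molecule, drawn from a public data set and recomputed at one level, in each of which, as here, a carbon-oxygen bond forms, a carbon-carbon single bond becomes a double bond, a carbon-carbon double bond becomes a single bond and a carbon-oxygen double bond becomes a single bond. Membership goes by the changing bonds and by which of them share an atom, not by what else the molecule bears; the largest member has 8 non-hydrogen atoms.

The reactant is an open-chain primary amide. Its carbonyl carbon C3 carries the amino group, the doubly bonded oxygen O9 and a single bond to C8. C8 carries a methyl group and is doubly bonded to C6, and C6 carries a methyl group and one hydrogen. O9 stands three bonds along the chain from C6, by way of C3 and C8. The new bond is C6-O9, which forms between the carbonyl oxygen and the outer alkene carbon. C6-C8 drops to a single bond. C3-C8 rises to a double bond. C3-O9 drops to a single bond.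

The product is a four-membered ring of one oxygen and three carbons. O9 is now a ring oxygen between C3 and C6, C6 is a stereocentre with its methyl group and hydrogen, and the amino group on C3 and the methyl group on C8 stand on the ring's double bond.

In this class one molecule passes through the saddle point; its barriers here are measured from the minimum at the reactant end of the path, at B3LYP-D3(BJ)/def2-SVP, gas phase, on that level's own geometries and harmonic frequencies. Zero-point energy is what a molecule's vibrations keep at absolute zero; a barrier takes in its change from starting point to saddle point. This step's barrier: 57.1 kcal/mol in electronic energy, 55.4 kcal/mol with zero-point energy; the correction is -1.7 kcal/mol. The class is counted over 108 steps: their median correction is -0.9 kcal/mol, and four in five of them fall between -1.6 kcal/mol and -0.3 kcal/mol; the step told here lies under that range. With 0.9 kcal/mol taken off, the electronic barrier met the barrier with zero-point energy within 0.7 kcal/mol in at least four of five counted steps; the same serves for a further step of the class. Here: 56.2 kcal/mol with the median correction, 55.4 kcal/mol by the calculation: 0.8 kcal/mol apart, outside the margin.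

How often such an estimate holds was counted on some computed cases of the class; for further cases it may hold less often.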